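Look at the reaction as drawn, and ask which groups sit on or next to the reacting atoms: `C[O:5][CH3:8].CC(C)(N)[CH:3]=[CH2:1]>>CC(C)(N)[CH:3]([CH2:1][O:5]C)[CH3:8]`. A carbon-carbon bond forms, a carbon-oxygen bond forms, a carbon-oxygen bond breaks and a carbon-carbon double bond becomes a single bond: this pattern the step shares with the other members of its class, steps that start from two molecules, all from a public data set, all recomputed alike. Of a structure only the changing bonds, and which of them have an atom in common, decide on membership; 10 non-hydrogen atoms is the largest member's size.

Start with the left-hand molecule. What is it? It is dimethyl ether: O5 is an oxygen between two methyl groups, and C8 is the carbon of the methyl group that reacts. Now you turn to its partner, an alkene that carries an amine on the neighbouring carbon. C1 is the methylene end of the double bond and bears two hydrogens. C3 is the inner alkene carbon and bears one hydrogen. Next to C3 stands a carbon with two methyl groups and an amino group, and that carbon has no hydrogen on it.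

Which bonds change, then? C8-O5 breaks, C3-C8 forms, C1-O5 forms, and C3-C1 drops to a single bond. How many atoms take part directly? Four, and at the saddle point C1, C3, C8 and O5 stand in a ring of four atoms. And what is new in the product? C1 now bears the methoxy group through O5, and C3 now bears the methyl group C8 as a new branch.

On geometries from B3LYP-D3(BJ)/def2-SVP throughout: electronic energies in the gas phase, with barriers from the separated molecules. 85.7 kcal/mol at M06-2X/def2-TZVP, 83.3 kcal/mol at ωB97M-V/def2-TZVP: this step's barrier moves by -2.4 kcal/mol between the two. The class's own record, 179 steps computed alike: a median move of -2.8 kcal/mol, eight of ten from -4.1 kcal/mol to -1.7 kcal/mol: this step lies inside that span. For a next step computed alike expect the barrier at ωB97M-V/def2-TZVP within 1.3 kcal/mol of its barrier at M06-2X/def2-TZVP plus the class's median: the sum lay that near in eight of ten or more of the steps counted. With nothing added this step's barriers at M06-2X/def2-TZVP and at ωB97M-V/def2-TZVP lie 2.4 kcal/mol apart; the class's median added gives a sum of 82.9 kcal/mol, 0.4 kcal/mol away: within the allowance. This step is one of the 179 steps counted.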